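At the reactant end of the path sits one open-chain molecule, and I read it the way I read any substrate drawing: what is joined to what, and which ends can meet. The step as drawn runs `C/[CH:8]=[CH:4]/[CH-:7][N+:2](c1ccc(C#N)cc1)=[CH2:9]>>C[C@H:8]1[CH2:9][N:2](c2ccc(C#N)cc2)[CH:7]=[CH:4]1`. As drawn, from left to right, this step is a 1,5-electrocyclisation of a C-vinyl azomethine ylide.

On the left, N2 carries the formal plus charge. It holds a benzene ring with a cyano group opposite the nitrogen, a double bond to the methylene carbon C9 and a single bond to C7, which carries the formal minus charge. C7 is joined to C4, C4 is double-bonded to C8, and C8 bears the methyl group. Walk the chain from C9 through N2, C7 and C4 to C8, and the two ends are the carbons that have to meet.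

The drawing on the right is a five-membered ring with one nitrogen in it, and it shows no formal charges. C9-C8 forms and closes the ring. C7-C4 rises to a double bond. N2-C9 drops to a single bond, and so does C4-C8. C8 ends up as a stereocentre in the drawing, with its methyl group, and the benzene ring and its cyano group are drawn alike on both sides.

Now I follow the path from the reactant end toward the product end. Here the level is B3LYP-D3(BJ)/def2-SVP in the gas phase, energies are told in electronic energy and a barrier is measured from the minimum at the reactant end of the path, save where something else is named. By bond order is meant the Wiberg bond order in the IAO basis, by charge the IAO charge.

Watch the gap between C9 and C8, the two carbons that have to meet. 25% into the stretch of the path in which the bonds change, the electronic energy at B3LYP-D3(BJ)/def2-SVP in the gas phase stands at 6.6 kcal/mol above the minimum at the reactant end of the path; C9-C8 is 2.73 Å long (bond order 0.28).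

Where does the transition state lie? The transition state lies at 42% of the stretch of the path in which the bonds change.

How high is the climb to it? The calculation gives a 7.8 kcal/mol barrier at B3LYP-D3(BJ)/def2-SVP in the gas phase, in electronic energy, above the minimum at the reactant end of the path. Beside it stands a 7.5 kcal/mol barrier at ωB97M-V/def2-TZVP//B3LYP-D3(BJ)/def2-SVP in the gas phase, in electronic energy, above the minimum at the reactant end of the path.

How far has the forming bond come at that saddle point? Early or late is judged here by the bond order: the forming bond has come 29% of its way at the transition state (early under 40%, late over 60%), which makes it early; the place on the way, in per cent of the stretch, is a second measure.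

And where on the stretch does the new bond reach the middle of its change? C9-C8 has made half of its change by 56% of the stretch of the path in which the bonds change. Along the path the bonds change in one stage.

Now the gap between C9 and C8 once more. 96% into the stretch of the path in which the bonds change, the electronic energy at B3LYP-D3(BJ)/def2-SVP in the gas phase stands at 19.9 kcal/mol below the minimum at the reactant end of the path; C9-C8 is 1.76 Å long (bond order 0.93). The point at 96% of that stretch is not the path's end: its energy stands 25.8 kcal/mol above the minimum at the product end of the path. The step comes with a -45.7 kcal/mol reaction energy at B3LYP-D3(BJ)/def2-SVP in the gas phase, in electronic energy, between the minima at the two ends of the path.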